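For the reaction `c1(ccc(cc1)Cl)[C@](c1ccc2nc(c([c:4](c2c1)[Cl:7])Cc1ccc(cc1)-n1cccn1)OC)(c1cncn1C)NC.c1cc(cc[c:6]1[O-:9])F>>c1cnn(c1)-c1ccc(cc1)Cc1[c:4]([O:9][c:6]2ccc(cc2)F)c2c(nc1OC)ccc(c2)[C@](c1n(cnc1)C)(c1ccc(cc1)Cl)NC.[Cl-:7]`, what is the barrier, and how long are C4-O9 and C4-Cl7 in the transition structure?

The forecaster could see the structures, the bonds that change, the level and the medium, but it could see no number of the calculation. In the substrate C4 bears Cl7, and in the 4-fluorophenoxide C6 bears O9 with its negative charge. In the product C4 bears O9, O9 remains on C6, and Cl7 has left as chloride. As drawn, C4-O9 forms and C4-Cl7 breaks. The change drawn is an attack by an anionic nucleophile on an aromatic carbon that bears a halogen.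

The forecaster reasoned that negative charge in the ring could reach the ring nitrogen and that this would activate C4. It thought the methoxy group would offset that activation slightly. The forecaster expected the benzyl group and the peri hydrogen to hinder the approaching oxygen. The forecaster argued that the anion would lose part of its hold on the substrate as charge moved into the ring. It judged the delocalised phenoxide to be too weak a nucleophile to make the step easy. The forecaster reasoned that the large polarisable substrate should spread the charge at the saddle point, and that this should keep the barrier in check. The forecaster guessed a barrier from the balance of these effects. The forecaster expected C4-Cl7 to be clearly stretched from a normal aryl bond at the saddle point. It reasoned that the delocalised nucleophile should need substantial bonding before chloride departs, so C4-O9 should stand well short of a loose contact.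

A neural network potential named OrbMol v2 produced the coordinates and energies. The measure is gas-phase electronic energy, from the two partners' complex, save where noted. The reaction as drawn has a reaction energy of -21.3 kcal/mol between the minima at either end, where the products stay together as one complex. For the question asked, the computation gives a barrier of 24.8 kcal/mol. The blind forecast of 19.0 kcal/mol for the barrier lies 5.8 kcal/mol under the calculated value. A single initial conformer lies behind the barrier.

GFN2-xTB gave charges and Wiberg bond orders. The saddle point has a C4-O9 bond order of 0.40 in the transition structure and a C4-Cl7 bond order of 0.90. Beside these stands a C6-O9 bond order of 1.24.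

Now the lengths. The optimised reactant has a C4-Cl7 distance of 1.73 Å at the reactant end of the path. The saddle point has C4-Cl7 at 1.79 Å in the transition state. The forecast of 2.02 Å for C4-Cl7 is 0.23 Å longer than the calculated value. The product has a C4-O9 separation of 1.37 Å at the path's product end. The saddle point shows a C4-O9 distance of 1.90 Å at the saddle. The forecast of 1.87 Å for C4-O9 is 0.03 Å shorter than the calculated value. The potential mimics ωB97M-V/def2-TZVPD. A fit to DFT on related steps lowered the energy of the saddle point by three tenths of a kcal/mol.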